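I start from the drawing. The amino member is `C[c:7]1[c:4](N)o[cH:1][c:8]1N`, and it goes to `C[C:7]1=[C:8](N)[C@H:1]2O[C@:4]21N`. The hydroxy member is `C[c:7]1[c:4](O)o[cH:1][c:8]1N`, and it goes to `C[C:7]1=[C:8](N)[CH:1]2O[C:4]21O`. The ring has five atoms, one of them oxygen. C1 and C4 are the two carbons joined to that oxygen. The C4-C1 bond forms across the ring. What varies is the group on C4, an amino group or a hydroxy group. That puts the change directly on an atom that gains a bond. C7 next door carries a methyl group in both members. C8 carries an amino group in both, and C1 carries only hydrogen. I take that as settled and move on.

What would one expect from the structures alone? The forecaster reasoned that both groups would stabilise the starting ring, the amino group to a greater degree. It reasoned that this alone would make the amino case the harder one. The forecaster pictured a transition state with unpaired or separated charge character at the two bonding carbons. A nitrogen lone pair on C4 was thought to support that carbon better than an oxygen lone pair would. The forecaster judged that the amino group on C8 would not discriminate. On balance the forecaster expected the amino member to have the lower barrier, by a narrow margin.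

Now I need energies, and I fix the convention once: the level is ωB97M-V/def2-TZVP//B3LYP-D3(BJ)/def2-SVP in the gas phase and the energies are given in electronic energy, unless something else is named; a barrier is counted from the minimum at the reactant end of the path. On the order of the two barriers, the blind forecast that the amino member would have the lower barrier holds: the barrier in electronic energy above the minimum at the reactant end of the path at ωB97M-V/def2-TZVP//B3LYP-D3(BJ)/def2-SVP in the gas phase for the hydroxy member, 78.3 kcal/mol, is higher than that for the amino member, 76.0 kcal/mol. I want the difference stated from one member to the other: the barrier in electronic energy above the minimum at the reactant end of the path at ωB97M-V/def2-TZVP//B3LYP-D3(BJ)/def2-SVP in the gas phase of the hydroxy member lies 2.3 kcal/mol above that of the amino member. The blind forecast of 2.0 kcal/mol for the gap by which the amino member would lie below the other, both barriers taken in electronic energy above the minimum at the reactant end of the path at ωB97M-V/def2-TZVP//B3LYP-D3(BJ)/def2-SVP in the gas phase, came out 0.3 kcal/mol too small, which counts as a hit.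

Next I look at each saddle point. The changed group stands on C4. The bond to ask about is C4-C1. In the optimised structures, C4-C1 at the transition state of the amino member, 1.83 Å, and that bond at the transition state of the hydroxy member, 1.85 Å, are about the same. As for its place along the path, the transition state is central in both members. Then I ask where the step ends, and the calculation finds that the reaction energy in electronic energy between the minima at the two ends of the path at ωB97M-V/def2-TZVP//B3LYP-D3(BJ)/def2-SVP in the gas phase for the amino member, 57.0 kcal/mol, and that for the hydroxy member, 56.1 kcal/mol, are about the same. One check remains, the geometry's own level. There the amino member has a barrier of 77.7 kcal/mol in electronic energy above the minimum at the reactant end of the path at B3LYP-D3(BJ)/def2-SVP in the gas phase for the amino member. The hydroxy member comes to a barrier of 80.6 kcal/mol in electronic energy above the minimum at the reactant end of the path at B3LYP-D3(BJ)/def2-SVP in the gas phase for the hydroxy member.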